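`Br[C:4]#[N+:8][O-:2].CS(=O)(=O)[C:6]#[N:3]`

A bromine atom sits on C4 and a methylsulfonyl group on C6 in the reaction as drawn: `Br[C:4]#[N+:8][O-:2].CS(=O)(=O)[C:6]#[N:3]>>CS(=O)(=O)[c:6]1[o:2][n:8][c:4](Br)[n:3]1`. The bromine-bearing molecule is a nitrile oxide: C4 is triply bonded to the positively charged N8, and N8 carries the negatively charged oxygen O2. Its partner is methanesulfonyl cyanide, in which a sulfur atom with two oxygens and a methyl group stands directly on the cyano carbon C6. C6 is triply bonded to N3, the end nitrogen, which bears no substituent. The two molecules join end to end. The new bond C4-N3 forms between the carbon of the nitrile oxide and the cyano nitrogen, and the new bond O2-C6 forms between the oxygen and the cyano carbon. The triple bonds C4-N8 and N3-C6 each drop to a double bond, and the formal charges on N8 and O2 are gone. What is new in the product is a five-membered ring of O2, N8, C4, N3 and C6, with C4 bearing the bromine and C6 the sulfonyl group.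

Of this reaction's class 33 reactions are computed by us and summarised on a card (the numbers of one class's reactions, counted together); each is, as drawn, a 1,3-dipolar cycloaddition of a nitrile oxide to a nitrile; without exception they pair a nitrile oxide with a nitrile whose cyano group stands on a saturated carbon or an aromatic ring, a cyanoformate ester, a carbamoyl cyanide, a sulfonyl cyanide, or an N,N-disubstituted cyanamide; their size: 8 to 11 non-hydrogen atoms in all. Energies are electronic energies at ωB97M-V/def2-TZVP//B3LYP-D3(BJ)/def2-SVP in the gas phase; a barrier counts from the separated molecules. The card's barriers: median 10.7 kcal/mol; eight in ten from 8.6 kcal/mol to 14.1 kcal/mol. How far the median of the others carries as an estimate, the members show: left out in turn and given it, they are missed by 1.8 kcal/mol on the mean; for 61% of them it lies within two kcal/mol. For this reaction, left out of the count, the card says 10.8 kcal/mol. The calculation on this reaction itself puts the barrier at 8.7 kcal/mol. Against the card's middle eight tenths this barrier lies at the span's lower edge, within 0.1 kcal/mol of that end. The estimate came out 2.1 kcal/mol too high, a miss about as large as the card's mean error of 1.8 kcal/mol. At the saddle point, in eight of ten of the card's reactions C4-N3 measures between 1.97 Å and 2.09 Å; the card's estimate is 2.03 Å, the calculated length 2.10 Å; in eight of ten of the card's reactions O2-C6 measures between 2.19 Å and 2.51 Å; the card's estimate is 2.29 Å, the calculated length 2.19 Å.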